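What has to happen at the atoms for `C/[N:4]=[CH:5]/[N-:2][N+:7]#[C:8]c1cccc(C#N)c1>>C[n:4]1[cH:5][n:2][n:7][c:8]1-c1cccc(C#N)c1` to go, and how high is its barrier?

As drawn, from left to right, this step is a ring closure of an N-imidoyl nitrile imine to a 4H-1,2,4-triazole.

One bond has to be made, C8-N4, and no bond has to break. To see where it closes, read along the reactant from one end to the other. N4 carries a methyl group and is double-bonded to C5, which bears one hydrogen. C5 is singly bonded to N2, the atom with the formal negative charge. N2 is singly bonded to N7, the atom with the formal positive charge, and N7 is triple-bonded to C8. C8 carries a benzene ring with a cyano group meta to that attachment. N4 and C8 are the two ends of this open chain, and the new bond joins them. In the same step, C5-N4 drops to a single bond, N2-C5 rises to a double bond, and the triple bond C8-N7 becomes a double bond in a drawing of the product with localised bonds. What is new in the product is a five-membered ring of N4, C5, N2, N7 and C8, with no formal charges: N4 now bears the methyl group and C8 the cyanophenyl ring as ring substituents.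

The class here is one where one molecule passes through the saddle point; the barriers stand above the reactant at its lowest located minimum, and B3LYP-D3(BJ)/def2-SVP supplied energies, geometries and harmonic frequencies, for an ideal gas at 298.15 K and 1 atm. A free energy of activation holds more than the electronic barrier: the changes in zero-point energy and thermal enthalpy, and the entropy change times minus the temperature. For this step the calculation gives 5.7 kcal/mol in electronic energy and 6.4 kcal/mol in free energy: its correction is +0.7 kcal/mol. Taken alone the entropy term amounts to +1.7 kcal/mol; with one molecule, translation is kept and rotation nearly so, and what changes is vibration. A median correction of +0.6 kcal/mol comes from 65 counted steps of the class; the range 0.0 kcal/mol to +1.2 kcal/mol covers four of five; the step told here lies inside that range. With only the electronic barrier of a further step in hand: add 0.6 kcal/mol, keep 0.6 kcal/mol as margin; at least four of five counted steps lay inside. This step's own sum, 6.3 kcal/mol, misses the computed 6.4 kcal/mol by 0.1 kcal/mol: inside the margin.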